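A: Start with the groups in `FC(F)(F)[C:3]1=[C:5](C(F)(F)F)[C@:2]2(C3OCCO3)O[C@H:9]1[CH:8]=[CH:7]2>>FC(F)(F)[C:3]#[C:5]C(F)(F)F.C1COC([c:2]2o[cH:9][cH:8][cH:7]2)O1`. C3 and C5 each carry a trifluoromethyl group. C2 carries a ring with two oxygen atoms, and C9 carries a hydrogen. C2 and C9 are both bonded to the bridging oxygen, and C7 and C8 are the two carbons of the other double bond.

B: And what must change between the two sides?

A: C2-C5 breaks and C9-C3 breaks. That frees C3 and C5 as the alkyne on the right, with a trifluoromethyl group on each end. C2, C7, C8, C9 and the bridging oxygen remain as one ring of five atoms, and C2 keeps its ring with two oxygen atoms. The step drawn here, read from left to right, is a retro-Diels-Alder loss of an alkyne from a 7-oxanorbornadiene to a furan.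

B: Where were the structures found?

A: The saddle point and the minima on both sides were optimised at B3LYP-D3(BJ)/def2-SVP. Every other level here is a single point on those geometries.

B: Then two things are open. How high is the saddle point above the reactant, and how far does that number differ from level to level?

A: Energies are given in electronic energy at B3LYP-D3(BJ)/def2-SVP in the gas phase, unless something else is named, and a barrier is counted from the reactant at its lowest located minimum. For the loss of the alkyne, the calculation gives a barrier of 34.3 kcal/mol in electronic energy above the reactant at its lowest located minimum at B3LYP-D3(BJ)/def2-SVP in the gas phase.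

B: And the two sides of the step?

A: Those two sides come with a 26.0 kcal/mol reaction energy in electronic energy between the separate, relaxed molecules of the two sides at B3LYP-D3(BJ)/def2-SVP in the gas phase.

B: Keep the geometries and take the next single point. What does it give?

A: The saddle point has a barrier of 34.9 kcal/mol in electronic energy above the reactant at its lowest located minimum at B3LYP-D3(BJ)/6-31G(d)//B3LYP-D3(BJ)/def2-SVP in the gas phase. The two sides come with a 27.1 kcal/mol reaction energy in electronic energy between the separate, relaxed molecules of the two sides at B3LYP-D3(BJ)/6-31G(d)//B3LYP-D3(BJ)/def2-SVP in the gas phase.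

B: How far is that from the geometry's own level?

A: In electronic energy in the gas phase, the change from B3LYP-D3(BJ)/def2-SVP to B3LYP-D3(BJ)/6-31G(d)//B3LYP-D3(BJ)/def2-SVP moves the barrier, counted from the reactant at its lowest located minimum, by 0.6 kcal/mol, which counts as about the same.

B: Now the remaining single point, on those geometries again. What comes out there?

A: The saddle point comes out with a barrier of 36.8 kcal/mol in electronic energy above the reactant at its lowest located minimum at M06-2X/6-311+G(d,p)//B3LYP-D3(BJ)/def2-SVP in the gas phase. The two sides come with a 26.8 kcal/mol reaction energy in electronic energy between the separate, relaxed molecules of the two sides at M06-2X/6-311+G(d,p)//B3LYP-D3(BJ)/def2-SVP in the gas phase.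

B: And the shift against the geometry's own level?

A: In electronic energy in the gas phase, the change from B3LYP-D3(BJ)/def2-SVP to M06-2X/6-311+G(d,p)//B3LYP-D3(BJ)/def2-SVP raises the barrier, counted from the reactant at its lowest located minimum, by 2.5 kcal/mol.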